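Which bonds are made and broken in the step `C[CH:1](C)[C:4]1([Se@@:3](C)=[O:7])CCCC1>>C[C:1](C)=[C:4]1CCCC1.C[Se:3][OH:7]`, and what sits at the reacting atoms? The step drawn here, read from left to right, is a selenoxide syn elimination. H1-O7 forms, while H1-C1 and C4-Se3 break: H1 passes from C1 to O7, and Se3 leaves C4 with O7 still bonded to selenium. C1-C4 rises to a double bond. The reactant is a selenoxide in which Se3 carries a methyl group, a double bond to O7 and a single bond to C4, and Se3 is a stereocentre as drawn. C4 is a member of a five-membered carbon ring, and its two ring bonds run to methylene carbons. C1 is the central carbon of an isopropyl group on that ring atom, bearing H1 and two methyl groups. The hydrocarbon product is a tetrasubstituted alkene with C1 and C4 as its two alkene carbons. In the second product, Se3 is singly bonded to its methyl carbon and to O7, and O7 bears the former H1. Every structure stays as optimised in the gas phase; a solvent model changes the energy alone; each barrier stands above the reactant at its lowest located minimum; all barriers rest on electronic energies from B3LYP-D3(BJ)/def2-SVP. In the gas phase this step's barrier is 17.7 kcal/mol; in a conductor-like polarizable continuum model of toluene it is 18.6 kcal/mol: a change of +0.9 kcal/mol. In the class as counted, 134 steps, the shifts centre on a median of +1.1 kcal/mol, with eight of ten inside +0.4 kcal/mol to +1.5 kcal/mol; this step belongs to those counted and lies within that span. With a further step of the class in view, add 1.1 kcal/mol to its barrier in the gas phase to estimate the one in the conductor-like model of toluene; the margin on that is 0.7 kcal/mol, the span's greatest distance from the median; that margin is on the change of medium alone; with 0.7 kcal/mol of margin on 1.1 kcal/mol, eight cases of ten share the sign of the shift, while its size runs from +0.4 kcal/mol to +1.5 kcal/mol. This step's barrier by the rule is 17.7 kcal/mol plus 1.1 kcal/mol, which is 18.8 kcal/mol; the barrier computed in the conductor-like model of toluene is 18.6 kcal/mol, so that 0.2 kcal/mol lies between the two, inside the margin; with nothing added the gap would be 0.9 kcal/mol. With the geometries unchanged, a better level, ωB97M-V/def2-TZVP, gives this step a gas-phase barrier of 26.3 kcal/mol.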